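`[H]/N=[C:6](/[O:7][CH:3](C)C)[NH:9]O`

Two bonds have to break and one has to form. C3-O7 breaks, N9-C6 breaks, and C3-N9 forms. The starting molecule is `[H]/N=[C:6](/[O:7][CH:3](C)C)[NH:9]O`. Its central carbon C6 carries three heteroatoms: an imine nitrogen, the oxygen O7 and the nitrogen N9. O7 is bonded on its other side to C3, the central carbon of an isopropyl group, and N9 carries a hydroxyl group and a hydrogen. In the step the isopropyl carbon C3 passes from O7 to N9, and C6 is released with O7 and the imine nitrogen. The products are `C[CH:3](C)[NH:9]O`, in which C3 is bonded to N9, and `N=[C:6]=[O:7]`, in which C6-O7 rises to a double bond.

The atoms C3, O7, C6 and N9 are joined in a chain in the starting molecule, with C3 and N9 at its two ends. At the saddle point the reacting atoms form a ring of four atoms. The geometries of the saddle point and of the minima on both sides were optimised at B3LYP-D3(BJ)/def2-SVP in the gas phase; each further level is a single point on those geometries.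

How high is the barrier for such a shift of a carbon atom across C6, and what does the exchange of bonds yield in energy? One convention is needed for the answers: unless something else is named, an energy here is an electronic energy at B3LYP-D3(BJ)/def2-SVP in the gas phase, and a barrier is counted from the minimum at the reactant end of the path. For the climb to the saddle point the calculation finds a barrier in electronic energy above the minimum at the reactant end of the path at B3LYP-D3(BJ)/def2-SVP in the gas phase that comes to 64.7 kcal/mol. The two ends of the path are separated by a reaction energy of -3.0 kcal/mol in electronic energy between the minima at the two ends of the path at B3LYP-D3(BJ)/def2-SVP in the gas phase.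

What does each of the other two levels give for the same stationary points? The single points with the same basis set yield a barrier in electronic energy above the minimum at the reactant end of the path at B3LYP/def2-SVP//B3LYP-D3(BJ)/def2-SVP in the gas phase that comes to 66.7 kcal/mol. Beside it stands a reaction energy of -2.7 kcal/mol in electronic energy between the minima at the two ends of the path at B3LYP/def2-SVP//B3LYP-D3(BJ)/def2-SVP in the gas phase. As for the shift, set against B3LYP-D3(BJ)/def2-SVP, B3LYP/def2-SVP//B3LYP-D3(BJ)/def2-SVP raises the barrier, counted from the minimum at the reactant end of the path, by 1.9 kcal/mol, both in electronic energy in the gas phase. The third level has a barrier in electronic energy above the minimum at the reactant end of the path at ωB97M-V/def2-TZVP//B3LYP-D3(BJ)/def2-SVP in the gas phase that comes to 69.9 kcal/mol. The exchange of bonds comes out there as a reaction energy of -1.8 kcal/mol in electronic energy between the minima at the two ends of the path at ωB97M-V/def2-TZVP//B3LYP-D3(BJ)/def2-SVP in the gas phase. For this level, set against B3LYP-D3(BJ)/def2-SVP, ωB97M-V/def2-TZVP//B3LYP-D3(BJ)/def2-SVP raises the barrier, counted from the minimum at the reactant end of the path, by 5.2 kcal/mol, both in electronic energy in the gas phase.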